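`Fc1cccc([C:8](c2cccc(F)c2)=[O+:6][O-:2])c1.[NH3:3]`

Two phenyl rings sit on C8, each with one fluorine meta to its bond to C8. The third group on C8 is O6, joined by a double bond, and O6 carries a formal positive charge. O6 is bonded in turn to O2, a terminal oxygen with a formal negative charge and with no hydrogen on it. The partner is ammonia: N3 carries H3 and two further hydrogens. Written out, the step runs `Fc1cccc([C:8](c2cccc(F)c2)=[O+:6][O-:2])c1.[NH3:3]>>Fc1cccc([C:8](c2cccc(F)c2)([O:6][OH:2])[NH2:3])c1`.

The step drawn here, read from left to right, is an addition of an N-H bond across a carbonyl oxide.

On the right of the arrow, C8 carries four groups: the two rings, O6 and N3. O6 links C8 to O2, and O2 ends in H3, so the chain runs from C8 through O6 and O2 to H3. N3 keeps its two other hydrogens. Two bonds form and one breaks: C8-N3 forms, O2-H3 forms, and N3-H3 breaks. C8-O6 drops to a single bond. The formal charges on O6 and O2 are gone on the right.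

A word on terms comes before the numbers. The setting, unless another is named: electronic energy, B3LYP-D3(BJ)/def2-SVP, the gas phase, with a barrier measured from the complex of the two partners. By bond order is meant the Wiberg bond order in the IAO basis.

Where on the path does the transition state lie? 42% of the stretch of the path in which the bonds change lies before the transition state. The atoms to look at there are C8, N3, O2 and H3. 42% of the way along the stretch of the path in which the bonds change, the electronic energy at B3LYP-D3(BJ)/def2-SVP in the gas phase lies 6.6 kcal/mol above the complex of the two partners; C8-N3 measures 2.00 Å (bond order 0.41), O2-H3 measures 1.68 Å (0.16), N3-H3 measures 1.07 Å (0.76).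

How high is the barrier? The calculation gives a barrier that comes to 6.6 kcal/mol above the complex of the two partners, in electronic energy at B3LYP-D3(BJ)/def2-SVP in the gas phase. Beside it stands a barrier that comes to 5.9 kcal/mol above the complex of the two partners, in electronic energy at ωB97M-V/def2-TZVP//B3LYP-D3(BJ)/def2-SVP in the gas phase.

How far have the three bonds moved at that saddle point? At the transition state the three forming and breaking bonds stand, on average, at 24% of their change in bond order; under 40% counts as early and over 60% as late, so it is early; the per cent of the stretch measures something else, the place on the way.

Which of the bonds has come further there? C8-N3 is further along than O2-H3 at the transition state, and C8-N3 is further along than N3-H3 at the transition state. N3-H3 and O2-H3 are about equally far along at the transition state.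

Do the bonds change together or one after the other? Along the path O2-H3 and N3-H3 change together. In the calculation, along the path the bonds change in one stage.

At which place on the path does each of the three bonds reach the middle of its change? C8-N3 reaches half of its change at 50% of the stretch of the path in which the bonds change, O2-H3 reaches half of its change at 65% of that stretch, and N3-H3 reaches half of its change at 65% of that stretch.

Past the saddle point, C8, N3, O2 and H3 are the atoms to look at once more. 97% of the way along the stretch of the path in which the bonds change, the electronic energy at B3LYP-D3(BJ)/def2-SVP in the gas phase lies 24.7 kcal/mol below the complex of the two partners; C8-N3 measures 1.50 Å (bond order 0.98), O2-H3 measures 0.99 Å (0.74), N3-H3 measures 1.75 Å (0.13). At 97% of that stretch the path is not yet at its end: the energy there lies 3.5 kcal/mol above the minimum at the product end of the path. The step as a whole has a reaction energy that comes to -28.2 kcal/mol between the minima at the two ends of the path, in electronic energy at B3LYP-D3(BJ)/def2-SVP in the gas phase.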